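Student: Which bonds have to be made, and which have to change, in `O=[C:5]=[CH:8]Cl.C1COC([CH:9]=[O:4])O1>>O=[C:5]1[C@@H:8](Cl)[C@H:9](C2OCCO2)[O:4]1`?

Tutor: Two bonds have to be made, C8-C9 and C5-O4, while C8-C5 and C9-O4 each drop to a single bond. The step drawn here, read from left to right, is a [2+2] cycloaddition of a ketene with a carbonyl compound to a beta-lactone. Take the two molecules in turn. The molecule on the left, `O=[C:5]=[CH:8]Cl`, is chloroketene. Its carbon C5 carries two double bonds, one to the unlabelled oxygen and one to C8, and C8 carries one hydrogen and the chlorine atom. The molecule on the right, `[O:4]=[CH:9]C1OCCO1`, is an aldehyde. Its carbonyl carbon C9 is double-bonded to O4 and carries one hydrogen, and its remaining bond goes to a carbon of a five-membered dioxolane ring. That ring carbon stands between the two ring oxygens and carries a hydrogen of its own, and the other two ring atoms are methylene groups that link those oxygens. The dioxolane ring has no bond among those that change.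

Now pair the ends. C8 of the ketene pairs with C9 of the aldehyde, and C5 pairs with O4, which gives one new carbon-carbon bond and one new carbon-oxygen bond. In the product, `O=[C:5]1[O:4][C@@H:9](C2OCCO2)[C@@H:8]1Cl`, the new bonds C8-C9 and C5-O4 close a four-membered ring of C5, C8, C9 and O4. C5 is now a ring carbonyl carbon, bonded to O4 and C8 and keeping its exocyclic oxygen. C8 bears the chlorine and a hydrogen, and C9 bears a hydrogen and the dioxolane ring. C8 and C9 are both stereocentres, each with its configuration given in the drawn structure.

Both barriers are electronic energies in the gas phase, counted from the separated molecules, on geometries from B3LYP-D3(BJ)/def2-SVP. 17.1 kcal/mol at M06-2X/def2-TZVP, 15.9 kcal/mol at ωB97M-V/def2-TZVP: this step's barrier moves by -1.2 kcal/mol between the two. Eight of ten of the 357 steps of its class computed alike show a move between -1.3 kcal/mol and 0.0 kcal/mol, with a median of -0.9 kcal/mol: this step lies inside that span. For a next step of this class computed alike: add the class's median to the barrier at M06-2X/def2-TZVP and allow for 0.9 kcal/mol: so near the sum came to the barrier at ωB97M-V/def2-TZVP in eight of ten or more of these steps. This step's own sum, 16.2 kcal/mol, misses its barrier at ωB97M-V/def2-TZVP by 0.3 kcal/mol: within the allowance.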